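The groups on and next to the reacting atoms can be read off the reaction as drawn: `C[C@H:3]1[CH:5]=[C:1](c2ccco2)[CH2:7][C:8](=O)[O:2]1>>C/[CH:3]=[CH:5]/[C:1](c1ccco1)=[CH2:7].O=[C:8]=[O:2]`. The reactant `C[C@H:3]1[CH:5]=[C:1](c2ccco2)[CH2:7][C:8](=O)[O:2]1` is a six-membered ring of five carbons and one oxygen, and every one of these six ring atoms lies on a bond that changes. C3 carries a methyl group and one hydrogen, is a stereocentre, and is bonded to the ring oxygen O2 and to C5. C5 carries one hydrogen and is joined to C1 by the ring double bond. C1 carries a furyl group, attached through the furan carbon next to the furan oxygen, and its other ring neighbour is C7. C7 is a methylene carbon between C1 and C8. C8 carries a carbonyl oxygen and is bonded to O2, and these atoms make up the ester group of the ring.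

The step drawn here, read from left to right, is a retro-hetero-Diels-Alder loss of carbon dioxide from a 3,6-dihydro-2-pyranone to a diene.

Two ring bonds break in this step: C7-C8 and C3-O2. They flank O2-C8 in the ring, so C8 and its two oxygens separate from the other ring atoms as one unit. The other four changes concern atoms that are already bonded to each other. O2-C8 rises to a double bond, which gives C8 two double bonds to oxygen, and the unit leaves as carbon dioxide, `O=C=O`. On the carbon chain, C7-C1 rises to a double bond, and C7 becomes a methylene end. C5-C3 rises to a double bond as well. C1-C5 drops to a single bond and now links the two double bonds of the diene `C=C(/C=C/C)c1ccco1`.

The substituents stay where they stood. The furyl group remains on C1, an inner carbon of the diene, and the methyl group remains on C3, which is the other end of the diene. C3 is a stereocentre in the reactant and an alkene carbon in the product, where the methyl group and C1 are drawn trans across C5-C3. The methyl group and the furyl group hold no bond that changes.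

A bond's progress is the share made of its change in Wiberg bond order from end to end of the path; the energies, electronic, in the gas phase, at B3LYP-D3(BJ)/def2-SVP, count from the minimum at the reactant end of the path. The step has a barrier of 31.8 kcal/mol and a reaction energy of +2.7 kcal/mol. At the saddle point C7-C8 measures 1.69 Å (bond order 0.70) and C3-O2 measures 2.28 Å (bond order 0.22). There the two breaking bonds have come 51% of their way on the mean; in its class, 409 steps computed alike, the median is 53% and eight of ten lie between 50% and 56%: this step lies at the lower edge of that span, within a point of its end. Halved at the median of their reaction energies, -0.4 kcal/mol, these steps show a median of 53% at the saddle points of the half with the lower reaction energies and of 54% in the other half: within a point of each other: in this class the two halves do not part; this step is of the half with the higher reaction energies. Three classes computed alike, in the order of their median reaction energies, each with that median and with the median of how far the bonds have come at its saddle points: 149 steps of the kind a 1,3-dipolar cycloaddition of a nitrile imine to an alkyne: -107.9 kcal/mol, 15%; 43 steps of the kind a 4 pi electrocyclic ring closure of a pentadienyl cation: -19.5 kcal/mol, 29%; this step's own class, 409 steps: -0.4 kcal/mol, 53%. In 0 of every 100 steps of this step's class the bond that stands in C7-C8's place is further along at the saddle point than the one in C3-O2's, in 100 the other way round; in 0 the two are level or no call can be made; in this step C3-O2 is the further along. Eight of ten or more of the steps of this step's class keep within 3 points of its median; allow for as much on a next step of the class.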